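What does it take to get from the left side to the right side of `COC(OC)[C:1]1=[CH:7][C:4](=O)[C@H:3]1C>>COC(OC)/[C:1]([CH:7]=[C:4]=O)=[CH:3]/C`?

As drawn, from left to right, this step is an electrocyclic ring opening of a cyclobutenone to a vinylketene.

I read the left side. The ring has four atoms: C1, C7, C4 and C3. C4 carries the carbonyl oxygen. C3 carries a methyl group and a hydrogen. C1 carries the carbon with the two methoxy groups. C1 and C7 share the double bond of the ring.

Now the right side. The ring is gone. C4-C3 breaks. C1-C3 rises to a double bond. C7-C1 drops to a single bond. C4-C7 rises to a double bond. C4 now has double bonds to C7 and to its oxygen. The methyl group stays on C3, and the carbon with the two methoxy groups stays on C1.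

That leaves me with questions. How long is the breaking bond at the saddle point? How far has it come? What have the neighbouring bonds done by then? What happens to the charge on the two atoms that part? How high is the climb, and where does the step end?

I begin with the breaking bond. The calculation has a C4-C3 distance of 1.57 Å at the reactant end of the path and a C4-C3 distance of 2.09 Å at the transition state.

Next, the bond orders. The bond orders are of Wiberg's kind, in the IAO basis and the charges are IAO charges, at B3LYP-D3(BJ)/def2-SVP. The saddle point has a bond order of 0.43 for C4-C3 at the transition state, and C4-C3 has covered 56% of the way to its product bond order. For the neighbouring bonds I find a bond order of 1.34 for C4-C7, a bond order of 1.31 for C1-C3 and a bond order of 1.39 for C7-C1.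

Now the charges, each atom beside itself. I read C4 with a charge of 0.37 e at the reactant end of the path and C4 with a charge of 0.39 e at the transition state. At the other atom of the parting pair I read C3 with a charge of -0.14 e at the reactant end of the path and C3 with a charge of -0.20 e at the transition state.

Where does this saddle point lie between the two ends? This is a central transition state. Along the path the bonds change in one stage.

Now the height. Energies are given in electronic energy at ωB97M-V/def2-TZVP//B3LYP-D3(BJ)/def2-SVP in the gas phase, unless something else is named, and a barrier is counted from the minimum at the reactant end of the path. For this step I get a barrier in electronic energy above the minimum at the reactant end of the path at ωB97M-V/def2-TZVP//B3LYP-D3(BJ)/def2-SVP in the gas phase that comes to 31.6 kcal/mol.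

Does a polar continuum change the picture? The barrier, counted from the reactant at its lowest located minimum, rises by 1.7 kcal/mol on the way from the gas phase into the SMD (solvation model based on density) continuum model of acetonitrile, at B3LYP-D3(BJ)/def2-SVP, in electronic energy.

Last, the end of the path. The step closes with a -2.4 kcal/mol reaction energy in electronic energy between the minima at the two ends of the path at ωB97M-V/def2-TZVP//B3LYP-D3(BJ)/def2-SVP in the gas phase.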